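In `COC(=O)O[C:6](/[CH:7]=[N:3]/C)=[N+:5]=[N-:9]>>COC(=O)O[c:6]1[cH:7][n:3](C)[n:9][n:5]1`, the diazo carbon C6 carries a methyl carbonate group through a single oxygen atom and is also joined to C7, the imine carbon, which bears one hydrogen. At the other end of the imine double bond stands N3, which carries a methyl group. Beyond C6 lies the diazo unit, with a formal positive charge on the inner nitrogen N5 and a formal negative charge on the terminal nitrogen N9. The step drawn here, read from left to right, is a ring closure of an alpha-diazoimine to a 1,2,3-triazole.

The reactant is an open chain running N3, C7, C6, N5, N9, with N3 and N9 at its two ends. It is a neutral molecule, and its two formal charges sit on neighbouring atoms. The product has the same atoms as the reactant, so nothing is lost or gained in this step and no hydrogen changes its place. The new bond is N3-N9, which joins the two ends of the chain. C7-C6, a single bond in the reactant, gains double-bond character. N3-C7 drops to a single bond, and so does C6-N5. N5-N9, the double bond of the diazo unit as drawn, ends as a bond of the ring. The product holds a five-membered ring of two carbons and three nitrogens, and it has no formal charges. In that ring C6 keeps the carbonate oxygen, C7 keeps its hydrogen and N3 keeps its methyl group, while N5 and N9 bear no substituent. No bond inside the methyl carbonate group changes.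

On geometries from B3LYP-D3(BJ)/def2-SVP throughout: electronic energies in the gas phase, with barriers from the reactant at its lowest located minimum. Between B3LYP/def2-SVP and B3LYP-D3(BJ)/def2-SVP this step's barrier moves by -0.5 kcal/mol: from 6.6 kcal/mol to 6.1 kcal/mol. That move has a median of -0.6 kcal/mol in its class (64 steps computed alike) and runs from -1.0 kcal/mol to +0.2 kcal/mol in eight of ten: this step lies inside that span. The barrier at B3LYP/def2-SVP with the class's median added came within 0.8 kcal/mol of the barrier at B3LYP-D3(BJ)/def2-SVP in eight of ten or more of these steps: allow for as much on a next step of the class. For this step the sum is 6.0 kcal/mol and the barrier at B3LYP-D3(BJ)/def2-SVP 6.1 kcal/mol: 0.1 kcal/mol apart, within the allowance.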